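Let us put the step on the board: `c1(F)c(F)cc2n([CH:1]CC)/c(sc2c1)=N/C(c1cc(C(F)(F)F)ccc1)=O.[CH2:8]=[CH:7]C(=O)OC>>c12cc(c(F)cc2n([C@H:1](CC)[CH2:8][CH:7]C(=O)OC)/c(s1)=N/C(c1cccc(c1)C(F)(F)F)=O)F`. C1 carries an ethyl group, one hydrogen and a ring nitrogen. That nitrogen sits in a five-membered ring that also holds sulfur and is fused to a benzene ring bearing two fluorines. The ring carbon between nitrogen and sulfur bears an exocyclic imine nitrogen, and a benzoyl group with a trifluoromethyl group sits on that imine nitrogen. On the other partner, C7 carries the ester group and C8 is the methylene end.

As drawn, the step is an attack of a carbon radical on an alkene that bears an acceptor group.

C1-C8 forms, and C8-C7 becomes single. In the product, the unpaired electron sits on C7, next to the ester group.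

What should we anticipate from these drawings? The forecaster reasoned that the ring nitrogen would donate into the singly occupied orbital at C1 and make the radical nucleophilic, and that this polar match with the acrylate should lower the barrier. It reasoned that the same nitrogen would be tied up in the imine system, and that the fluorines and the benzoyl group would draw density away. The forecaster argued that a sigma bond replacing a pi bond would make the step exothermic, and that the transition state should be early with a long forming bond. It reasoned that the stabilised radical at C1 should make the transition state slightly less early than for a simple alkyl radical. The forecaster thought that soft modes between the partners would stiffen at the transition state and add to the free-energy barrier.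

Now we look at the transition state, where the computed structure has C1-C8 measuring 2.27 Å at the saddle. The guess of 2.25 Å for C1-C8 proved 0.02 Å too short. The product side of the new bond shows C1-C8 at 1.55 Å at the end of the path. For the alkene bond, our three pictures give C8-C7 at 1.32 Å at the path's start, C8-C7 measuring 1.35 Å in the transition state and C8-C7 measuring 1.48 Å in the path's last minimum.

How high does the barrier lie? Barriers start from the two partners' complex, as gas-phase free energy (298 K, 1 atm, low modes treated after Grimme). The source of both geometries and energies is OrbMol v2 (a neural network potential). For this step we arrive at a barrier of 7.5 kcal/mol. The blind guess of 10.0 kcal/mol for the barrier was 2.5 kcal/mol too high. Finally, for the step as a whole, we have a reaction energy that comes to -17.0 kcal/mol from the first minimum to the last. The start is one located arrangement of the partners, in one conformer, which need not be the lowest. The potential aims to copy ωB97M-V/def2-TZVPD.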